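Put yourself in the forecaster's seat, with nothing but the two drawings in front of you. The forecaster thought at once of an internal shuffle, since nothing enters and nothing leaves.

Here is what anyone can read off the drawings. The reactant is `[H]/N=C(\N)N/C(N)=C\O`, and with labels on the reacting atoms it reads `[H]/N=[C:1](/N/[C:3](N)=[CH:9]\O)[NH2:5]`. The amino nitrogen N5 sits on C1, the carbon that also carries the imine nitrogen. A bridging nitrogen joins C1 to C3, and C3 is drawn with a double bond to C9, the carbon that bears the hydroxyl group. The product is `[H]/N=[C:1]1/N[C@@:3]1(N)[C@H:9]([NH2:5])O`. What has to happen? C1-N5 breaks. N5-C9 forms. C1-C3 forms, so a ring of three atoms closes from C1, the bridging nitrogen and C3. C3-C9 drops to a single bond.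

How did the forecaster get from there to a barrier? The forecaster reasoned that the migrating nitrogen carries a lone pair and that the carbon receiving it is the nucleophilic end of an enol and enamine unit. It reasoned that both partners were electron rich, so the shift could not be a smooth migration helped along by charge. The forecaster argued further that C1 would have to give up its conjugation and enter a small ring with an exocyclic imine, which should cost more energy. In the forecaster's view the hydroxyl and amino groups could steady the rehybridising carbons only weakly. A very high barrier was therefore expected, above what pericyclic steps usually ask for.

And the geometry? The forecaster pictured the amino group bridging C1 and C9 at roughly equal distances. The breaking bond was expected to be only slightly the shorter of the two, because the forecaster thought the carbon being left would still grip the group more tightly. Where along the path should the saddle point lie? The forecaster judged breaking and making to be comparably advanced and the product to be high in energy, so it guessed a central transition state.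

Now to the calculation, beginning with the geometry. The reacting atoms form a ring of four atoms at the saddle point, which has a single imaginary frequency of 529i cm-1. Which bond does that mode move? N5-C9 makes up 83% of the stretching of the three forming and breaking bonds in the imaginary mode. Take the new bond to nitrogen: the optimised structure shows N5-C9 at 1.89 Å at the transition state. On that distance, the forecast of 2.05 Å for N5-C9 was 0.16 Å too long. The old bond to nitrogen starts with C1-N5 at 1.39 Å at the reactant end of the path, and the saddle point has C1-N5 at 1.54 Å at the transition state. The forecast of 1.95 Å for C1-N5 was 0.41 Å too long. The closing ring bond appears as C1-C3 at 1.56 Å.

How far has each bond come? You need a convention for that question: charges are IAO charges and bond orders are Wiberg bond orders in the IAO basis, at B3LYP-D3(BJ)/def2-SVP. By that measure C1-C3 has made 75% of its change in bond order at the transition state, and N5-C9 has made 52% of its change in bond order. For the bond that has to go, C1-N5 has made 29% of its change in bond order. So in bond order breaking lags behind making, whereas the forecaster had expected the two to be comparably advanced. You can also take the three at once: on average the three forming and breaking bonds stand at 52% of their change in bond order. As for the place of the saddle point, the blind forecast that the transition state would be central holds: the transition state is central.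

That leaves the energy, and you need to know how it is counted: barriers are counted from the minimum at the reactant end of the path; unless something else is named they are given in electronic energy, in the gas phase, at ωB97M-V/def2-TZVP//B3LYP-D3(BJ)/def2-SVP. What does the product cost? The two minima are separated by a reaction energy of 30.1 kcal/mol in electronic energy between the minima at the two ends of the path at ωB97M-V/def2-TZVP//B3LYP-D3(BJ)/def2-SVP in the gas phase. How high is the climb? The computed path has an 81.9 kcal/mol barrier in electronic energy above the minimum at the reactant end of the path at ωB97M-V/def2-TZVP//B3LYP-D3(BJ)/def2-SVP in the gas phase. Against that figure, the blind forecast of 60.0 kcal/mol for the barrier in electronic energy above the minimum at the reactant end of the path at ωB97M-V/def2-TZVP//B3LYP-D3(BJ)/def2-SVP in the gas phase was 21.9 kcal/mol too low.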